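Which bonds change in the step `N#C[C:8]#[N+:2][O-:6].O=C1CCC[CH:7]=[C:9]1F>>N#C[C:8]1=[N:2][O:6][C@H:7]2CCCC(=O)[C@@:9]12F`, and how high is its barrier?

The ring in which the bonds change has five atoms at the saddle point: C8, N2, O6, C7 and C9. Three of these atoms come from the nitrile oxide `N#C[C:8]#[N+:2][O-:6]`. There C8 carries the cyano group and is triple-bonded to N2, and N2 is singly bonded to O6. As drawn, N2 bears a formal positive charge and O6 a formal negative one. The other two atoms come from the fluorinated cyclohexenone `O=C1CCC[CH:7]=[C:9]1F`, where C7 and C9 are the two carbons of the ring double bond. C7 bears one hydrogen and is joined to a methylene group of the ring. C9 bears the fluorine and is joined to the carbonyl carbon.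

The chain C8, N2, O6 has two ends, and the double bond has two carbons, so two pairings are conceivable. Which one does the drawn product take? In `N#C[C:8]1=[N:2][O:6][C@H:7]2CCCC(=O)[C@@:9]12F`, C8 is bonded to the fluorine-bearing C9, and O6 is bonded to the hydrogen-bearing C7. Two bonds therefore form, C8-C9 and O6-C7. The product has a new five-membered ring, fused to the six-membered carbocycle along the bond between C7 and C9. C8 keeps its cyano group and now has N2 as a doubly bonded neighbour. C9 now holds the fluorine, C8, C7 and the carbonyl carbon, and it carries no hydrogen. C7 holds O6, C9, a methylene group and its hydrogen. Both C7 and C9 are drawn as stereocentres. The product carries no formal charges. No hydrogen moves and no atom leaves: every atom of both reactants stands in the one product.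

Energies are electronic, at B3LYP-D3(BJ)/def2-SVP; the barrier is counted from the complex of the two partners; each number in a solvent rests on single points at the gas-phase geometries and is set against the gas phase; 0.5 kcal/mol or less counts as about the same. The calculation gives the step a barrier of 18.8 kcal/mol in the gas phase. In acetonitrile the conductor-like model lowers the barrier by 1.5 kcal/mol and SMD lowers it by 1.4 kcal/mol. In toluene the conductor-like model lowers the barrier by 0.8 kcal/mol and SMD raises it by 0.2 kcal/mol: the second counts as about the same as in the gas phase. Of the two solvents in the conductor-like model, acetonitrile gives the lower barrier, by 0.7 kcal/mol. Charges are IAO charges. The labelled atoms are C8, N2 and O6 of the nitrile oxide chain and C7 and C9 of the ring double bond: at them C8-C9 and O6-C7 form, C8-N2 is triple in the reactant and double in the product as drawn, and C9-C7 drops to a single bond. Signs aside, the labelled atoms bear 0.19 e less charge at the transition state than at the reactant end of the path. Of every 100 steps computed alike whose labelled atoms bear over 0.10 e less charge, signs aside, at the transition state, acetonitrile in the conductor-like model lowers the barrier in 31, leaves it about the same in 36 and raises it in 33: this step is one of the 31 with the lower barrier; in SMD acetonitrile lowers this step's barrier.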